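The forecaster thought at once of a methyl group handed from oxygen to nitrogen inside a small ring. Let us put the structure on the board before we retell the rest. The reactant is `C=[N:3][C:7](=O)[O:8][CH3:5]`, and the products are `C=[N:3][CH3:5]` and `O=[C:7]=[O:8]`. Reading the drawings side by side, C5-N3 forms, C5-O8 breaks and C7-N3 breaks. The reacting atoms N3, C7, O8 and C5 make a ring of four atoms at the saddle point.

Now the reasoning. The forecaster argued that a methyl transfer in so small a ring would be costly. It reasoned that the migrating carbon should want its incoming and outgoing partners on opposite sides, and that the ring would squeeze that angle away from linear. In the forecaster's view the nitrogen would be only a moderate nucleophile. The forecaster held that the release of carbon dioxide would do little for the barrier, since both bonds to the methyl carbon should be weak at the saddle point. On geometry, the forecaster pictured the methyl carbon about equally distant from oxygen and nitrogen. It thought that C7-N3 would be stretched but still holding, because the carbon dioxide fragment should complete its departure only once the methyl group has largely arrived. The forecaster concluded that the transition state would be central.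

We turn to the calculation, geometry before energy. At the saddle point the calculation gives 2.14 Å for C5-N3 and 2.10 Å for C5-O8 and 1.50 Å for C7-N3 at the transition state. For what comes next we need a convention: the bond orders are of Wiberg's kind, in the IAO basis and the charges are IAO charges, at B3LYP-D3(BJ)/def2-SVP on the data set's geometries. The methyl carbon holds its two partners with a bond order of 0.41 for C5-N3 at the transition state and a bond order of 0.41 for C5-O8. For the bond between nitrogen and the carbonyl carbon, the bond order of C7-N3 at the transition state, 0.84, is larger than that of C5-O8, 0.41. On how far each bond has come: C5-O8 stands at 57% of its change in bond order at the transition state, and C5-N3 stands at 39% of its change in bond order. For the third bond, C7-N3 stands at 20% of its change in bond order. Averaged over the set, the three forming and breaking bonds have made 39% of their change in bond order on average.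

Now we need the energies, and again a convention comes in front of them: barriers are counted from the reactant as the data set optimised it on its own; unless something else is named they are given in electronic energy, in the gas phase, at B3LYP-D3/TZVP. The energies are the RGD1 data set's own, at B3LYP-D3/TZVP; the set assigned the saddle point to this reaction with a trained classifier and reports no path followed from it at a DFT level; bond orders and charges are ours, at B3LYP-D3(BJ)/def2-SVP on the data set's geometries. For the forward climb the calculation gives a barrier of 59.3 kcal/mol in electronic energy at B3LYP-D3/TZVP in the gas phase (above the reactant as the data set optimised it on its own). Between the two sides it gives a reaction energy of -14.0 kcal/mol in electronic energy at B3LYP-D3/TZVP in the gas phase (between the molecules of the two sides, each as the data set optimised it on its own). For the way back it gives a 73.3 kcal/mol reverse barrier in electronic energy at B3LYP-D3/TZVP in the gas phase (above the separate products, each as the data set optimised it on its own).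

That leaves the verdicts, which we take item by item. On the height of the barrier: the blind forecast of 52.0 kcal/mol for the barrier in electronic energy at B3LYP-D3/TZVP in the gas phase (above the reactant as the data set optimised it on its own) came out 7.3 kcal/mol too low. On the new bond to nitrogen: the blind forecast of 2.05 Å for C5-N3 at the transition state came out 0.09 Å too short, which counts as a hit. On the bond that releases carbon dioxide: the forecast of 1.68 Å for C7-N3 came out 0.18 Å too long. On the character of the saddle point: the blind forecast that the transition state would be central does not hold: this is an early transition state.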